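The reactant `O=[C:2]1[CH2:8][C@H:7]2O[C@@H:3]12` is a bicycle in which a four-membered ketone ring and a three-membered ether ring share one edge. The four-membered ring is made of C2, C8, C7 and C3. C2 is the carbonyl carbon, C8 is a methylene group, and C7 and C3 are the two carbons that the ether oxygen bridges. C3 thus has the carbonyl carbon on one side and the oxygen on the other, whereas C7 has the methylene group and the same oxygen as neighbours. The product `[CH2:8]=[CH:7]O[CH:3]=[C:2]=O` is an open chain. In it C2-C8 breaks and C7-C3 breaks, C2-C3 rises to a double bond within a ketene unit, and C8-C7 rises to a double bond within a vinyl group. The oxygen stays bonded to C3 and C7 and is what keeps the two parts in one molecule.

From the structures alone, the forecaster reasoned that the two breaking bonds are unequal. It reasoned that negative character growing on C3 should be taken up by the neighbouring carbonyl group, and that positive character on C7 should be supported by the lone pairs of the oxygen. C7-C3 was therefore expected to give way first. The forecaster thought that C2-C8 has no such support, so that it should yield only once the other bond had largely opened. The path was accordingly expected to run in two stages over a single saddle point. The forecaster also argued that a large release of energy should place the transition state early on the path. For the barrier it expected a value kept down by the electronic help to the opening bond, though one that should still pay for the reorganisation of the orbitals in a four-ring opening.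

Two conventions are needed for following the path: what follows is electronic energy at B3LYP-D3(BJ)/def2-SVP in the gas phase wherever nothing else is named, with each barrier counted from the minimum at the reactant end of the path, and bond orders are Wiberg bond orders in the IAO basis and charges are IAO charges.

The place to look at is the top of the profile, where both ring bonds can be compared: at 54% of the stretch of the path in which the bonds change the electronic energy at B3LYP-D3(BJ)/def2-SVP in the gas phase is 29.2 kcal/mol above the minimum at the reactant end of the path, with C2-C8 at 1.89 Å (bond order 0.51), C7-C3 at 1.95 Å (0.30). On the location of the saddle point, the blind forecast that the transition state would be early does not hold: judged by how far the bond changes have come, the transition state is central. Turning to the sequence of the two cleavages: the forecast that C7-C3 would change before C2-C8 along the path holds: along the path C7-C3 changes before C2-C8. The forecast that the path would run in two stages does not hold: the path runs in one stage.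

The height of the profile is the next question. The climb comes out as a 29.2 kcal/mol barrier in electronic energy above the minimum at the reactant end of the path at B3LYP-D3(BJ)/def2-SVP in the gas phase. With the energy re-evaluated on the same geometries, the calculation gives a 34.4 kcal/mol barrier in electronic energy above the minimum at the reactant end of the path at ωB97M-V/def2-TZVP//B3LYP-D3(BJ)/def2-SVP in the gas phase. As regards the height, the blind forecast of 24.0 kcal/mol for the barrier in electronic energy above the minimum at the reactant end of the path at B3LYP-D3(BJ)/def2-SVP in the gas phase came out 5.2 kcal/mol too low.

What remains to inspect is the product end of the stretch, where the separation of the four former ring atoms can be read: at 96% of the stretch of the path in which the bonds change the electronic energy at B3LYP-D3(BJ)/def2-SVP in the gas phase is 16.6 kcal/mol above the minimum at the reactant end of the path, with C2-C8 at 2.38 Å (bond order 0.10), C7-C3 at 2.12 Å (0.04).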